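What does it cost to put the carbene carbon of the mesityltriazolylidene onto the aldehyde carbon of the substrate? Let us write the reaction on the board, with methanol on both sides: `c1c(-c2n(c(c([CH:1]=[O:3])c2)C)-c2ccccc2)ccc(c1)S(=O)(C)=O.N1(c2c(C)cc(C)cc2C)[C:9]N2CCCC2=N1.CO>>c1(-c2ccc(cc2)S(=O)(=O)C)n(-c2ccccc2)c(c(c1)[C@@H:1]([O-:3])[c:9]1n2c(CCC2)n[n+]1-c1c(C)cc(C)cc1C)C.CO`.

The step is an addition of an N-heterocyclic carbene to an aldehyde, with methanol beside the oxygen.

Now we read the drawing. In the substrate, C1 carries a hydrogen and O3, and it is attached to a five-membered ring with one nitrogen. The neighbouring ring carbon bears a methyl group, and the ring nitrogen bears a phenyl group. Another ring carbon carries a phenyl ring with a methylsulfonyl group. In the carbene, C9 stands between two ring nitrogens, and one of these bears the mesityl group. That ring has five atoms and is fused to a second five-membered ring.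

In the product, C1-C9 is a new bond and C1-O3 turns into a single bond. O3 carries a formal negative charge there, and the nitrogen with the mesityl group carries a formal positive one.

We have two questions for the transition state. How long is C1-C9 there, and how much bonding does it show? What bond order does C1-O3 have?

One convention for the board: bond orders are Wiberg values, taken from GFN2-xTB. The saddle point shows a C1-C9 length of 2.03 Å at the saddle point and a bond order of 0.40 for C1-C9. On the oxygen side we find a bond order of 1.51 for C1-O3. Beside that picture we put C1-C9 measuring 1.55 Å in the path's last minimum.

How high is the saddle point, and where does the step come out? The origin of both geometries and energies is OrbMol v2, a neural network potential. The potential approximates ωB97M-V with def2-TZVPD. Every electronic energy holds a correction from a small network taught on similar steps at the potential's target DFT level. For the energies, barriers count from the starting minimum, as gas-phase free energy (low modes treated after Grimme, at 298 K and 1 atm); at the start of the path the molecules lie together as one complex. The climb comes out as a barrier of 8.5 kcal/mol. For the whole step we write down an energy change of 1.8 kcal/mol from one end of the path to the other, with the products still together as one complex. A single conformer and arrangement of the partners was followed, and a lower one is not ruled out. Not drawn is a hydrogen bond at all three points, from a hydroxyl hydrogen of the methanol to O3. The thermal terms come from the uncorrected potential.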